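Look at what sits on the reacting atoms in `[CH:2]#[N+:7][NH-:1].COC(=O)CN1C(=O)[CH:9]=[CH:6]C1=O>>COC(=O)CN1C(=O)[C@@H:9]2[CH:2]=[N:7][NH:1][C@@H:6]2C1=O`. The partner `[CH:2]#[N+:7][NH-:1]` carries hydrogen and nothing else: C2 bears one hydrogen, N1 bears one hydrogen, and N7 between them bears no group at all. Formal charges are drawn on this molecule, a plus on N7 and a minus on N1. The substituents are on the other partner, `COC(=O)CN1C(=O)[CH:9]=[CH:6]C1=O`. Its C9 and C6 are joined by the double bond of a five-membered imide ring. Each of the two bears one hydrogen, and each is bonded to a carbonyl carbon of that ring, so the two alkene carbons look alike as drawn. The ring nitrogen stands two bonds from either of them. It bears a methylene group, and that methylene bears a methyl ester.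

The step drawn here, read from left to right, is a 1,3-dipolar cycloaddition of a nitrile imine to an alkene.

Now the bonds, read from the drawing. The carbon end of the small molecule, C2, goes to C9, and its nitrogen end, N1, goes to C6. So two bonds form: C2-C9 forms, and N1-C6 forms. No bond is drawn as breaking. C9-C6 drops to a single bond. C2-N7 is drawn triple on the left and double on the right. N7-N1 is drawn single on both sides. The product is `COC(=O)CN1C(=O)[C@H:6]2[NH:1][N:7]=[CH:2][C@H:9]2C1=O`, and the formal charges of the left side are gone from it. A new ring of five atoms runs through C2, N7, N1, C6 and C9, and it shares C9-C6 with the imide ring, which stays whole. C2 and N1 each keep their hydrogen, and so do C9 and C6. The two carbonyl carbons remain bonded to C9 and C6, and the methylene with its ester remains on the ring nitrogen, untouched by the step.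

At the saddle point, C2, N7, N1, C6 and C9 form a ring of five atoms. How far have C2-C9 and N1-C6 come at that point, and where does this step stand among the steps of its class?

At B3LYP-D3(BJ)/def2-SVP in the gas phase: electronic energies, counted from the complex of the two partners; a bond's progress is the share made of its change in Wiberg bond order between the path's two ends. 5.0 kcal/mol up to the saddle point, -52.8 kcal/mol from end to end of the path. The saddle point has C2-C9 at 2.24 Å (bond order 0.29) and N1-C6 at 2.43 Å (bond order 0.22). 24%: so far, on the mean, the two forming bonds have come at the saddle point; over 273 steps of the class, computed alike, the median is 23%, and the middle eight tenths run from 19% to 26%: this step lies inside that span. Cut in two at their median reaction energy, -56.0 kcal/mol, these steps part so: the more downhill half has its saddle points at a median of 22%, the other half at 25%: in this class the bonds have come less far at the saddle points of the more downhill steps; this step is of the less downhill half. From class to class: of the 87 classes computed alike, the third whose median reaction energies are the most downhill (-107.9 kcal/mol to -31.5 kcal/mol) has its classes' saddle points at a median of 27%, the middle third 39%, the third at the uphill end (-9.5 kcal/mol to +39.7 kcal/mol) 51%; this step's class, at -56.0 kcal/mol, is of the first third; for related steps textbooks know this direction, the more downhill the earlier the saddle point, as the Hammond postulate. On a next step of this step's class allow for 4 points to either side of the class's median: eight of ten or more of its steps lie within that; less far the more downhill that next step is.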